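Which bonds change in the step drawn here, and where does its barrier stand among the steps of its class? The reaction as drawn is `CC(=O)c1cccc(-[n:7]2[n:8][c:6](C)[o:4][c:1]2=O)c1>>CC(=O)c1cccc([N-:7][N+:8]#[C:6]C)c1.O=[C:1]=[O:4]`. The step drawn here, read from left to right, is a loss of carbon dioxide from a 1,3,4-oxadiazol-2(3H)-one to a nitrile imine.

A methyl group sits on C6, and a benzene ring sits on N7; that benzene ring bears an acetyl group meta to N7. The heterocycle of the reactant has five members, two of them nitrogen and one of them oxygen. Within it, N7 is bonded to N8 and to C1, and O4 is bonded to C6 and to C1. C1 also bears a carbonyl oxygen outside the ring, which carries no label. C6 is bonded to N8 as well and bears no hydrogen. Two bonds break in the drawing, C6-O4 and N7-C1, and no new bond forms between atoms that were apart. C1 then has O4 and the carbonyl oxygen as its two partners: these three atoms make up the carbon dioxide, in which C1-O4 rises to a double bond. The other fragment is an open chain running from the benzene ring through N7 and N8 to C6 and its methyl group. In that chain C6-N8 is drawn as a triple bond, N8 carries a formal positive charge and N7 a formal negative charge. The two formal charges stand on neighbouring atoms, and the nitrile imine has no net charge.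

A barrier is counted from the reactant at its lowest located minimum; a solvent model enters by single points alone, on the geometries optimised in the gas phase; barriers are told in electronic energy, at B3LYP-D3(BJ)/def2-SVP. For this step the calculation gives a barrier of 49.5 kcal/mol in a conductor-like polarizable continuum model of acetonitrile and of 49.8 kcal/mol in the SMD (solvation model based on density) continuum model of acetonitrile: a change of +0.3 kcal/mol. Among the steps counted for the class, 111 in all, eight of ten shifts lie from +0.2 kcal/mol to +0.8 kcal/mol, around a median of +0.5 kcal/mol; this step, itself counted, lies within that span. With a further step of the class in view, to get the barrier in the SMD model of acetonitrile, add 0.5 kcal/mol to the one in the conductor-like model of acetonitrile; the margin on that is 0.3 kcal/mol, the span's greatest distance from the median; the margin takes up the spread of the shift: how near a continuum model comes to a real solvent is another matter; more than half of the median shift is margin here (0.3 kcal/mol of 0.5 kcal/mol): the direction carries to a further step, the size much less so. For the step at hand, 49.5 kcal/mol plus 0.5 kcal/mol gives 50.0 kcal/mol, and the calculation in the SMD model of acetonitrile has 49.8 kcal/mol, and that leaves 0.2 kcal/mol, inside the margin; with nothing added the gap would be 0.3 kcal/mol.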